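`C[C:8](=[O:1])/[CH:5]=[CH:4]\[O:3][CH:7]=O>>C/[C:8]([O:1][CH:7]=O)=[CH:5]/[CH:4]=[O:3]`

`CCC[C:7](=O)[O:3]/[CH:4]=[CH:5]\[C:8](C)=[O:1]>>CCC[C:7](=O)[O:1]/[C:8](C)=[CH:5]\[CH:4]=[O:3]`

As drawn, from left to right, either reaction is a 1,5-shift of an acyl group between the two oxygens of an enol ester of a 1,3-dicarbonyl compound.

One change separates the two: C7 carries a hydrogen in the hydrogen member and a propyl group in the propyl member, and the rest of the drawing is shared. Note for later: C7 is the acyl carbon itself, the atom that trades one oxygen partner for another, which puts the varied group directly on a reacting atom. In the hydrogen member C7 is a formyl carbon and the reactant is a formate ester; in the propyl member C7 is a butanoyl carbon and the reactant is a butanoate ester. Both reactants share one skeleton: a methyl ketone with C8 double-bonded to O1, then C5 and C4 joined by a double bond, then O3 on C4 as the ester oxygen. Bond changes, for both: O1-C7 forms and O3-C7 breaks. Through the chain, O1-C8 drops to a single bond, C8-C5 rises to a double bond, C5-C4 drops to a single bond, and C4-O3 rises to a double bond. Products: the acyl group sits on O1, now the ester oxygen on C8, which keeps its methyl and is double-bonded to C5; C4 is an aldehyde carbon with O3 as its carbonyl oxygen.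

The two barriers have one kind of zero: the reactant at its lowest located minimum; a gap is called only where it is larger than 1.0 kcal/mol; electronic energy and the gas phase hold for every barrier here; each structure is the one optimised at B3LYP-D3(BJ)/def2-SVP, whatever the level of its energy.

For the hydrogen member the barrier at M06-2X/def2-TZVP is 18.1 kcal/mol, for the propyl member it is 19.5 kcal/mol; the hydrogen member's is the lower by 1.4 kcal/mol.

The hydrogen member comes to a barrier of 15.9 kcal/mol at ωB97M-V/def2-TZVP, the propyl member to one of 17.0 kcal/mol, a gap of 1.1 kcal/mol with the hydrogen member as the lower.

The barriers move by -2.2 kcal/mol for the hydrogen member and by -2.5 kcal/mol for the propyl member between M06-2X/def2-TZVP and ωB97M-V/def2-TZVP: the gap (the propyl member's barrier less the hydrogen member's) goes from +1.4 kcal/mol to +1.1 kcal/mol and so moves by 0.3 kcal/mol.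

With 311 pairs of 235 reactions of this class counted, the same change of level moves a barrier by 2.3 kcal/mol in the median and a pair's gap by 0.2 kcal/mol, sizes without sign; eight of ten gaps move by 0.4 kcal/mol or less; the order that is called at M06-2X/def2-TZVP, in 170 pairs, stands at ωB97M-V/def2-TZVP in 158, is turned round in none and is too close to call in 12; this pair is among those counted.

If a further pair of this class is in question, the gap at ωB97M-V/def2-TZVP is usually found within 0.4 kcal/mol of the gap at M06-2X/def2-TZVP; the barriers themselves move at least twice as far: 2.3 kcal/mol in the median against 0.2 kcal/mol; how true either level is lies outside these numbers.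

For this pair the gap's move is 0.3 kcal/mol: within the 0.4 kcal/mol of eight in ten; the pair's order holds: the hydrogen member has the lower barrier at M06-2X/def2-TZVP and at ωB97M-V/def2-TZVP.

How often such an estimate holds was counted on some computed cases of the class; for further cases it may hold less often.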